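`c1coc([C:6](/[CH:7]=[CH:5]\[CH:2]=[CH2:4])=[CH2:3])n1`

C4-C3 forms between the two methylene ends of the chain, and that new bond is the only one made from scratch. It joins the open chain into a ring. Nothing breaks outright; the rest is a reshuffling of double bonds. C4-C2 drops to a single bond, C5-C7 drops to a single bond, and C6-C3 drops to a single bond. In the same step, C2-C5 rises to a double bond and C7-C6 rises to a double bond.

The starting material is `c1coc([C:6](/[CH:7]=[CH:5]\[CH:2]=[CH2:4])=[CH2:3])n1`. Its chain has six carbons, with three double bonds separated by single bonds. C4 is bonded to C2, C2 to C5, C5 to C7, C7 to C6, and C6 to C3. The double bond in the middle of the chain is drawn cis, with C2 and C6 on the same side of it. C4 and C3 each carry two hydrogens, and C2, C5 and C7 each carry one. C6 is the only substituted carbon of the chain. It carries no hydrogen and holds an oxazole ring, bonded through the ring carbon that stands between the ring oxygen and the ring nitrogen. That places the oxazole one carbon in from the C3 end.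

The product is `c1coc([C:6]2=[CH:7][CH:5]=[CH:2][CH2:4][CH2:3]2)n1`. It has the same atoms as the starting material, and no hydrogen has moved. All six chain carbons now belong to one six-membered carbon ring, a cyclohexadiene whose two double bonds are separated by one single bond.

C3 and C4 are now the neighbouring methylene carbons of that ring. The oxazole stays on C6, at one end of the diene, with C3 on one side and C7 on the other. The oxazole ring itself is drawn the same on both sides of the reaction.

A card of this reaction's class is counted over 39 reactions that we have computed ourselves, each with a path that joins its two ends; each is, as drawn, a 6 pi electrocyclic ring closure; all of them start from a 2-substituted hexatriene. A barrier counts from the minimum at the reactant end of the path; all energies are electronic, at ωB97M-V/def2-TZVP//B3LYP-D3(BJ)/def2-SVP in the gas phase. The card's median barrier is 22.8 kcal/mol, and eight of ten of its barriers lie between 21.2 kcal/mol and 24.1 kcal/mol. The card's test on itself: each member is left out in turn and given the median of the others; the mean absolute error is 1.0 kcal/mol, and 90% of the estimates lie within two kcal/mol. This reaction's own estimate, made without it, is 22.9 kcal/mol. The calculation gives a barrier of 22.2 kcal/mol. That lies inside the span of the card's middle eight tenths. At 0.7 kcal/mol too high, the estimate's miss is about as large as the card's mean error of 1.0 kcal/mol. At the saddle point, for C4-C3 the card's middle eight tenths run from 2.27 Å to 2.29 Å, the card's estimate is 2.28 Å, the calculated length 2.28 Å. Judged by how far the bond changes have come, the transition state is central.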